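`C[C:8]([CH3:6])=[CH:7][C-:9](C)[N+:4]#[C:3]c1ccccc1F`

The bond to be made is H6-C3 and the bond to be broken is H6-C6, in the reaction `C[C:8]([CH3:6])=[CH:7][C-:9](C)[N+:4]#[C:3]c1ccccc1F>>C[C:8](=[CH2:6])/[CH:7]=[C:9](C)\[N:4]=[CH:3]\c1ccccc1F`. The step drawn here, read from left to right, is a [1,6] shift of hydrogen from a methyl group, cis to the dipole on the far carbon of the vinyl group, to the nitrile carbon of a C-vinyl nitrile ylide, giving a 2-azatriene.

What is the reactant? Its backbone is an open chain of six atoms: C6, C8, C7, C9, N4 and C3. C9 bears a formal negative charge and N4 a formal positive charge, and the nitrogen is joined to the nitrile carbon by a triple bond.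

What sits at the two ends of that chain? C6 is a methyl carbon carrying H6 and two other hydrogens, and it stands on C8, which carries a second methyl group. C3 carries a phenyl ring with a fluorine on the ring position next to the point of attachment, and it bears no hydrogen.

What sits in the middle of the chain? C7 carries one hydrogen, and C9 carries a methyl group.

Which other bonds change in the drawing? C6-C8 rises to a double bond, C8-C7 drops to a single bond, and C7-C9 rises to a double bond. The triple bond between the nitrogen and the nitrile carbon becomes a double bond.

What is the product? It is drawn as `[CH2:6]=[C:8](C)/[CH:7]=[C:9](C)\[N:4]=[CH:3]\c1ccccc1F`, with a formal charge on no atom. C6 is now a methylene end with two hydrogens, and C3 bears the former H6 beside the nitrogen and the ring.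

Barriers are heights above the reactant at its lowest located minimum; every structure stays as optimised in the gas phase; a solvent model changes the energy alone; one level serves throughout, B3LYP-D3(BJ)/def2-SVP, and the energies are electronic.

The barrier of this step is 12.1 kcal/mol in a conductor-like polarizable continuum model of acetonitrile, 12.9 kcal/mol in the SMD (solvation model based on density) continuum model of acetonitrile; the shift with the change of model is +0.8 kcal/mol.

In the class as counted, 166 steps, a median shift of +0.6 kcal/mol is found, and a span of +0.5 kcal/mol to +0.8 kcal/mol for eight of ten; this step is not one of the counted; it lies at the upper edge of that span.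

Where a further step of this class comes in, the class's rule gives that step's barrier in the SMD model of acetonitrile as the one in the conductor-like model of acetonitrile plus 0.6 kcal/mol, plus or minus 0.2 kcal/mol, the span's greatest distance from the median; the margin speaks of the shift alone and leaves open whether either model is right.

Carried out on this step, the rule gives 12.1 kcal/mol plus 0.6 kcal/mol, that is 12.7 kcal/mol; computed in the SMD model of acetonitrile, the barrier is 12.9 kcal/mol, a distance of 0.2 kcal/mol, inside the margin; with nothing added the gap would be 0.8 kcal/mol.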